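In the reactant `CO[Si](OC)(OC)[C@H:3]([CH:5]=[CH2:7])[O:1][C:9]#[N:6]`, C3 is a stereocentre that bears one hydrogen, a trimethoxysilyl group, the cyanate oxygen O1 and a vinyl group made of C5 and C7, with C7 as its methylene end. Within the cyanate group, O1 is singly bonded to C9, and C9 is triply bonded to N6. The product is `CO[Si](OC)(OC)/[CH:3]=[CH:5]\[CH2:7][N:6]=[C:9]=[O:1]`, an alkene with the trimethoxysilyl group on C3 and an isocyanate group on the methylene carbon C7. As drawn, from left to right, this step is a [3,3]-sigmatropic rearrangement of an allylic cyanate or thiocyanate to an isocyanate or isothiocyanate. On the product side, N6-C7 is a new bond, joining the cyanate nitrogen to the methylene end of the vinyl group. O1-C3 breaks, which leaves O1 bonded to C9 alone and removes the stereocentre at C3. Within the three-carbon chain, C3-C5 rises to a double bond and C5-C7 drops to a single bond. Within the former cyanate group, N6-C9 drops to a double bond and C9-O1 rises to a double bond. The new alkene is drawn with the trimethoxysilyl group and C7 cis to each other, and C3 and C5 each carry one hydrogen. All energies are electronic energies in the gas phase; each reaction energy is taken between the reactant and the product, each at its lowest located minimum; only the level of the energy changes: the geometries are those of B3LYP-D3(BJ)/def2-SVP. This step's reaction energy is -34.9 kcal/mol at B3LYP-D3(BJ)/def2-SVP and -30.7 kcal/mol at ωB97M-V/def2-TZVP: a shift of +4.2 kcal/mol. Within the class, over 378 counted steps, the median shift is +5.6 kcal/mol, with eight of ten between +2.3 kcal/mol and +8.8 kcal/mol; this step is among those counted and lies inside that span. With a further step of this class in hand, the class's rule gives its reaction energy at ωB97M-V/def2-TZVP as the one at B3LYP-D3(BJ)/def2-SVP plus 5.6 kcal/mol; the margin is 3.3 kcal/mol (how far the span above reaches from its median); the margin tells how well the one level can stand in for the other in this class, not how accurate either is. Worked on this step, -34.9 kcal/mol plus 5.6 kcal/mol makes -29.3 kcal/mol; the calculation at ωB97M-V/def2-TZVP has -30.7 kcal/mol; 1.4 kcal/mol apart, inside the margin.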